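How high is the barrier for this step, and how much does that number depend on the level of theory?

Let's begin with the structures: `C[C:3]#[N+:5][S-:9].C[C:8](c1cccnc1)=[CH2:1]>>C[C:3]1=[N:5][S:9][CH2:1][C@@:8]1(C)c1cccnc1`. On the left, C3 carries a methyl group and is triple-bonded to N5, which bears a formal positive charge. N5 is joined to S9, which bears a formal negative charge. On the alkene, C8 carries a methyl group and a pyridine ring, and C1 is a bare methylene end. Two bonds must form, C3-C8 and S9-C1. C8-C1 drops to a single bond, and C3-N5, triple as drawn on the left, is a double bond in the product. The product is a five-membered ring, and its C8 has four carbon neighbours.

As drawn, from left to right, this step is a 1,3-dipolar cycloaddition of a nitrile sulfide to an alkene.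

The saddle point and the minima on both sides were optimised at B3LYP-D3(BJ)/def2-SVP, and every other level here is a single point on those geometries. So there are three things to ask. How high is the barrier at each level? How far does the step run from one side to the other? And what separates each level from the geometry's own?

Let's fix the convention: barriers are counted from the separated molecules; unless something else is named they are given in electronic energy, in the gas phase, at B3LYP-D3(BJ)/def2-SVP. The saddle point has a barrier in electronic energy above the separated molecules at B3LYP-D3(BJ)/def2-SVP in the gas phase that comes to 4.1 kcal/mol. Next comes a barrier in electronic energy above the separated molecules at B3LYP/def2-SVP//B3LYP-D3(BJ)/def2-SVP in the gas phase that comes to 15.2 kcal/mol. The last single point brings a barrier in electronic energy above the separated molecules at ωB97M-V/def2-TZVP//B3LYP-D3(BJ)/def2-SVP in the gas phase that comes to 8.6 kcal/mol.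

Now take the two ends of the step, reactants and product. Their relaxed structures have a reaction energy in electronic energy between the separate, relaxed molecules of the two sides at B3LYP-D3(BJ)/def2-SVP in the gas phase that comes to -39.6 kcal/mol. Beside it stands a reaction energy in electronic energy between the separate, relaxed molecules of the two sides at B3LYP/def2-SVP//B3LYP-D3(BJ)/def2-SVP in the gas phase that comes to -28.8 kcal/mol. The third entry is a reaction energy in electronic energy between the separate, relaxed molecules of the two sides at ωB97M-V/def2-TZVP//B3LYP-D3(BJ)/def2-SVP in the gas phase that comes to -47.7 kcal/mol.

That leaves the barrier shifts against the geometry's own level, and the dispersion term comes up for its own account. At B3LYP-D3(BJ)/def2-SVP, in electronic energy, the D3(BJ) dispersion term lowers the barrier, counted from the separated molecules, by 11.1 kcal/mol. One shift remains to be stated. In electronic energy in the gas phase, the change from B3LYP-D3(BJ)/def2-SVP to ωB97M-V/def2-TZVP//B3LYP-D3(BJ)/def2-SVP raises the barrier, counted from the separated molecules, by 4.5 kcal/mol.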